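`CS(=O)(=O)[N:5]=[N+:7]=[N-:9].c1cc([C:4]#[CH:2])ccn1>>CS(=O)(=O)[n:5]1[n:7][n:9][c:4](-c2ccncc2)[cH:2]1`

`C[N:5]=[N+:7]=[N-:9].c1cc([C:4]#[CH:2])ccn1>>C[n:5]1[n:7][n:9][c:4](-c2ccncc2)[cH:2]1`

Read from left to right, both reactions drawn here are of one class: each is a 1,3-dipolar cycloaddition of an azide to an alkyne.

One group on N5 separates the two structures: the methylsulfonyl member carries a methylsulfonyl group there, and the methyl member carries a methyl group. In the methylsulfonyl member the azide is methanesulfonyl azide, in which N5 is bonded to a sulfur atom that also bears two oxygen atoms and a methyl group; in the methyl member the azide is methyl azide, with N5 bonded directly to the methyl carbon. In each azide the chain of three nitrogen atoms runs N5, N7, N9, with a formal positive charge on N7 and a formal negative charge on N9. The alkyne partner is the same molecule in both members, an ethynylpyridine: C2 is the terminal alkyne carbon and bears a hydrogen, and C4 is bonded to a carbon of the pyridine ring, the one opposite the ring nitrogen. In both members two bonds form, N5-C2 and N9-C4, and no bond is drawn as breaking. C2-C4, a triple bond in the alkyne, and N7-N9 become bonds of the new ring. The changed group stands on N5, an atom that gains a bond, and stays there in the product. Each product is a triazole with a ring of five atoms, N5, N7, N9, C4 and C2: C2 keeps its hydrogen, and C4 carries the pyridine ring.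

The two barriers have the same kind of zero: the separated molecules; the geometries come from B3LYP-D3(BJ)/def2-SVP for both levels; every barrier below is an electronic energy in the gas phase; which barrier is the lower is said only for gaps over 1.0 kcal/mol.

For the methylsulfonyl member the barrier at B3LYP/def2-SVP is 20.9 kcal/mol, for the methyl member it is 19.5 kcal/mol; between the two lies a gap of 1.4 kcal/mol, the methyl member being the lower.

The barriers at B3LYP-D3(BJ)/def2-SVP are 14.6 kcal/mol for the methylsulfonyl member and 14.2 kcal/mol for the methyl member: 0.4 kcal/mol apart, and so too close to call.

The barriers move by -6.3 kcal/mol for the methylsulfonyl member and by -5.3 kcal/mol for the methyl member between B3LYP/def2-SVP and B3LYP-D3(BJ)/def2-SVP; the gap, the methyl member's barrier less the methylsulfonyl member's, goes from -1.4 kcal/mol to -0.4 kcal/mol: a move of 1.0 kcal/mol.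

Over 510 counted pairs, made of 385 reactions of this class, a single barrier moves by a median of 6.4 kcal/mol, the gap of a pair by a median of 0.6 kcal/mol, signs left aside; eight of ten gaps stay within 1.4 kcal/mol; where the gap is called at B3LYP/def2-SVP, in 263 pairs, the order holds at B3LYP-D3(BJ)/def2-SVP in 197, turns in 7 and is too close to call in 59; this pair is among those counted.

If a further pair of this class is in question, the gap at B3LYP-D3(BJ)/def2-SVP is estimated as the gap at B3LYP/def2-SVP, plus or minus 1.4 kcal/mol in eight cases of ten; a single barrier is another matter: its median move, 6.4 kcal/mol, is at least twice the gap's, 0.6 kcal/mol; none of these numbers says how accurate either level is.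

This pair's own move of the gap, 1.0 kcal/mol, lies within the 1.4 kcal/mol that covers eight cases of ten; the order of the two is called at B3LYP/def2-SVP and too close to call at B3LYP-D3(BJ)/def2-SVP.

How often such an estimate holds was counted on some computed cases of the class; for further cases it may hold less often.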